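In the nitrone `CC(=O)/[CH:1]=[N+:9](/C)[O-:3]`, an acetyl group and one hydrogen sit on C1, a methyl group sits on N9, and O3 is bonded to N9 alone. In the alkene `O=C[CH:4]=[CH2:6]`, a formyl group and one hydrogen sit on C4, while C6 is a methylene end. The product side holds one molecule, `CC(=O)[C@H:1]1[N:9](C)[O:3][CH2:6][C@H:4]1C=O`. The step drawn here, read from left to right, is a 1,3-dipolar cycloaddition of a nitrone to an alkene.

The nitrone is drawn with a formal positive charge on N9 and a formal negative charge on O3; the alkene and the product are drawn with no formal charges. Two bonds form. C1-C4 is a new bond that joins the acetyl-bearing carbon of the nitrone to the formyl-bearing carbon of the alkene. O3-C6 is a new bond that joins the nitrone oxygen to the methylene end. C1-N9 drops to a single bond, and C4-C6 drops to a single bond. The product has a ring of five atoms, three carbons, one nitrogen and one oxygen, running C1, N9, O3, C6, C4 and back to C1. The acetyl and formyl groups stand on neighbouring ring atoms. C1 and C4 are each drawn with a defined configuration in the product.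

By reaction energy is meant the difference between the separate, relaxed molecules of the two sides; the comparison is of electronic energies in the gas phase; the two levels differ in how the energy is computed, not in the structures: the geometries are those of B3LYP-D3(BJ)/def2-SVP. This step's reaction energy reads -27.8 kcal/mol at M06-2X/def2-TZVP and -29.3 kcal/mol at ωB97M-V/def2-TZVP, a shift of -1.5 kcal/mol. Within the class, over 482 counted steps, the same change of level shifts the reaction energy by -1.6 kcal/mol in the median, by -2.5 kcal/mol to -0.8 kcal/mol in eight of ten; this step, one of those counted, lies inside that span. On a further step of the class, take 1.6 kcal/mol off its reaction energy at M06-2X/def2-TZVP to estimate the one at ωB97M-V/def2-TZVP, give or take 0.9 kcal/mol, that span's farthest reach from its median; what the margin covers is the shift's spread among the counted steps, not the error of either level. On this step: -27.8 kcal/mol less 1.6 kcal/mol gives -29.4 kcal/mol, where ωB97M-V/def2-TZVP gives -29.3 kcal/mol, 0.1 kcal/mol away, inside the margin.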